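Let us start with what is drawn. The reactant `[CH2:10]=[CH:3][CH2:1][O:5][c:9]1[cH:12]c[cH:2][c:4](COC)[cH:11]1` is a benzene ring with an allyloxy group on C9 and a methoxymethyl group on C4. Between these two ring carbons lies C11, which bears only hydrogen. The allyl chain runs O5, C1, C3, C10. In the step O5-C1 breaks and C11-C10 forms, so the chain ends up attached to the ring by its former terminal carbon, and we arrive at the dienone `[CH2:1]=[CH:3][CH2:10][C@@H:11]1[C:9](=[O:5])[CH:12]=C[CH:2]=[C:4]1COC`. In the drawing C9-O5 rises to a double bond, C1-C3 rises to a double bond, and C3-C10 drops to a single bond. Six of the labelled atoms make up the ring at the transition state, a chair.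

What would one say with only these drawings? The forecaster reasoned that giving up the ring's cyclic conjugation would add a penalty beyond what an allyl vinyl ether shift would need. It expected the neighbouring methoxymethyl group on C4 to add something further to the climb. For the reaction energy, the forecaster thought that the new carbonyl and the new carbon-carbon bond should roughly balance what the ring gives up, so that the dienone should lie close to the reactant and slightly beneath it.

Now we need a convention: unless something else is named, an energy here is an electronic energy at ωB97M-V/def2-TZVP on geometries from B3LYP-D3(BJ)/def2-SVP in the gas phase, and a barrier is counted from the reactant at its lowest located minimum. For this saddle point we write on the board a 39.2 kcal/mol barrier in electronic energy above the reactant at its lowest located minimum at ωB97M-V/def2-TZVP//B3LYP-D3(BJ)/def2-SVP in the gas phase. On the height of the climb, the blind forecast of 33.0 kcal/mol for the barrier in electronic energy above the reactant at its lowest located minimum at ωB97M-V/def2-TZVP//B3LYP-D3(BJ)/def2-SVP in the gas phase came out 6.2 kcal/mol too low. The blind forecast of -2.0 kcal/mol for the reaction energy in electronic energy between the separate, relaxed molecules of the two sides at ωB97M-V/def2-TZVP//B3LYP-D3(BJ)/def2-SVP in the gas phase came out 9.6 kcal/mol too low.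

Next we walk through the kinds of energy. Zero-point energy is the vibrational energy a molecule keeps even in its lowest vibrational state. With it included we get a 38.0 kcal/mol barrier in electronic energy with zero-point energy above the reactant at its lowest located minimum at ωB97M-V/def2-TZVP//B3LYP-D3(BJ)/def2-SVP in the gas phase. The thermal terms then lead to a 37.6 kcal/mol barrier in enthalpy above the reactant at its lowest located minimum at ωB97M-V/def2-TZVP//B3LYP-D3(BJ)/def2-SVP in the gas phase. One line further down stands a 39.5 kcal/mol barrier in free energy (harmonic, 1 atm) above the reactant at its lowest located minimum at ωB97M-V/def2-TZVP//B3LYP-D3(BJ)/def2-SVP in the gas phase. Treating the low modes differently yields a 38.8 kcal/mol barrier in free energy (low modes after Grimme, 1 atm) above the reactant at its lowest located minimum at ωB97M-V/def2-TZVP//B3LYP-D3(BJ)/def2-SVP in the gas phase. At the other standard state we have a 39.5 kcal/mol barrier in free energy (harmonic, 1 M) above the reactant at its lowest located minimum at ωB97M-V/def2-TZVP//B3LYP-D3(BJ)/def2-SVP in the gas phase.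

Then the levels: on the geometries optimised at B3LYP-D3(BJ)/def2-SVP, the saddle point's and those of the minima on both sides, the barrier in electronic energy above the reactant at its lowest located minimum in the gas phase comes to 32.7 kcal/mol at B3LYP-D3(BJ)/def2-SVP, 30.8 kcal/mol at B3LYP-D3(BJ)/6-31G(d), 31.0 kcal/mol at B3LYP-D3(BJ)/def2-TZVP, 40.8 kcal/mol at ωB97X-D/def2-SVP and 39.2 kcal/mol at ωB97M-V/def2-TZVP. Within that set, going from B3LYP-D3(BJ)/def2-SVP to ωB97X-D/def2-SVP//B3LYP-D3(BJ)/def2-SVP, in electronic energy in the gas phase, raises the barrier, counted from the reactant at its lowest located minimum, by 8.0 kcal/mol. Solvent comes at the end of the board. For acetonitrile, going from the gas phase to the SMD (solvation model based on density) continuum model of acetonitrile at B3LYP-D3(BJ)/def2-SVP, in electronic energy, moves the barrier, counted from the reactant at its lowest located minimum, by 0.9 kcal/mol, which counts as about the same. For toluene, going from the gas phase to the SMD (solvation model based on density) continuum model of toluene at B3LYP-D3(BJ)/def2-SVP, in electronic energy, moves the barrier, counted from the reactant at its lowest located minimum, by 0.5 kcal/mol, which counts as about the same.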